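On seeing `C[C:1](C)=[N+:5]=[N-:7].c1coc(C[C:2]#[CH:8])n1>>C[C:1]1(C)[N:5]=[N:7][CH:8]=[C:2]1Cc1ncco1`, the forecaster reasoned that the two methyl groups on C1 would push electron density into the diazo unit. The step drawn here, read from left to right, is a 1,3-dipolar cycloaddition of a diazo compound to an alkyne. Partner A is `C[C:1](C)=[N+:5]=[N-:7]`, which bears C1, N5 and N7, and partner B is `[CH:8]#[C:2]Cc1ncco1`, which bears C2 and C8. C2 bears the methylene bridge to the oxazole ring, and C8 is the terminal alkyne carbon with its hydrogen. The new bonds are C1-C2 and N7-C8. The product `C[C:1]1(C)[N:5]=[N:7][CH:8]=[C:2]1Cc1ncco1` holds a five-membered ring, with a double bond between C2 and C8 and another between N5 and N7.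

The forecaster expected partner A to donate from its filled orbital into the empty orbital of partner B. It expected C1 to be the atom that leads. The forecaster judged the alkyne unactivated because it thought the methylene bridge would keep the oxazole ring out of conjugation with the triple bond. It concluded that this lack of activation would keep the barrier from being low. It expected a further cost in barrier height from joining C1 to the substituted carbon C2. The forecaster expected C1 to reach toward C2 first and C1-C2 to be the shorter forming bond. It reasoned that N7-C8 would lag because the terminal nitrogen would be the less nucleophilic end and the terminal carbon would be only weakly electrophilic. Both forming bonds should stay long at the saddle point. The forecaster pictured the alkyne as only slightly bent and the diazo unit as only starting to bend, and it concluded that the transition state would be early.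

The energies come next: what follows is electronic energy at ωB97M-V/def2-TZVP on geometries from B3LYP-D3(BJ)/def2-SVP in the gas phase, with each barrier counted from the separated molecules, wherever nothing else is named. In the calculation, level after level on the same structures (the saddle point and the minima on both sides, from B3LYP-D3(BJ)/def2-SVP), the barrier in electronic energy above the separated molecules in the gas phase reads 8.0 kcal/mol at B3LYP-D3(BJ)/def2-SVP, 10.4 kcal/mol at M06-2X/6-311+G(d,p), 9.4 kcal/mol at M06-2X/6-31G(d), 10.6 kcal/mol at ωB97X-D/def2-SVP and 11.3 kcal/mol at ωB97M-V/def2-TZVP. The blind forecast of 20.0 kcal/mol for the barrier in electronic energy above the separated molecules at ωB97M-V/def2-TZVP//B3LYP-D3(BJ)/def2-SVP in the gas phase lies 8.7 kcal/mol over the calculated value. Split into its parts, the 15.6 kcal/mol of electronic energy to distort partner A, the 11.5 kcal/mol of electronic energy to distort partner B and the electronic interaction energy of -19.1 kcal/mol between them add up to the barrier of 8.0 kcal/mol in electronic energy above the separated molecules at B3LYP-D3(BJ)/def2-SVP in the gas phase. For the complete step, the calculation arrives at a reaction energy of -62.3 kcal/mol between the separate, relaxed molecules of the two sides, in electronic energy at ωB97M-V/def2-TZVP//B3LYP-D3(BJ)/def2-SVP in the gas phase.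

The geometry of the saddle point has C1-C2 measuring 2.34 Å at the transition state, and the forecast of 2.30 Å for C1-C2 is 0.04 Å shorter than the calculated value and counts as a hit. The other forming bond appears as N7-C8 measuring 2.27 Å; the forecast of 2.55 Å for N7-C8 is 0.28 Å longer than the calculated value. The forecast that C1-C2 would be the shorter forming bond does not hold. The closed ring then has C1-C2 measuring 1.51 Å at the product end of the path and N7-C8 measuring 1.43 Å.

As to how far the bonds have come, the charges are IAO charges and the bond orders are of Wiberg's kind, in the IAO basis, at B3LYP-D3(BJ)/def2-SVP. The bond order of C1-C2 at the transition state, 0.27, and that of N7-C8, 0.27, are about the same. Within the two partners, the optimised structure has a C1-N5 bond order of 1.29 at the transition state, a C2-C8 bond order of 2.57 and an N5-N7 bond order of 2.27. The calculation also assigns a synchronicity of 0.93 at the transition state. Bond by bond, C1-C2 stands at 27% of its change in bond order at the transition state, and N7-C8 stands at 24% of its change in bond order. The two forming bonds have made 26% of their change in bond order on average. The blind forecast that the transition state would be early holds: the transition state is early.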